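I make molecules, so I read the drawing before I read any number. Start with the groups in the reaction as drawn: `CO[C@@H]1[C@@H](C=O)[C@@:5]2(C)[N:8]=[CH:3][C@@H:7]1[N:6]=[N:9]2>>CO[C@@H]1[C@@H](C=O)[C:5](C)=[N:8][CH:3]=[CH:7]1.[N:6]#[N:9]`. C5 carries a methyl group and is bonded to the carbon that bears the aldehyde group. C7 carries a hydrogen and is bonded to the carbon that bears the methoxy group. C5 and C7 are linked by a bridge of two nitrogens, N9 and N6, joined by a double bond. A second link runs through N8 and C3, which share a double bond.

Going to the right-hand side, C5-N9 breaks and N6-C7 breaks, and the two bridge nitrogens leave as dinitrogen. C5-N8 rises to a double bond, C7-C3 rises to a double bond, N6-N9 rises to a triple bond, and C3-N8 drops to a single bond. The product keeps a six-membered ring that holds one nitrogen. The step drawn here, read from left to right, is a retro-Diels-Alder loss of dinitrogen from the bicyclic adduct of an azine and an alkene.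

What I want from a calculation is a height for this step, and how far that height differs between levels. The saddle point and the minima on both sides were optimised at B3LYP-D3(BJ)/def2-SVP in the gas phase. Every other level here is a single point on those structures. Energies are given in electronic energy at B3LYP-D3(BJ)/def2-SVP in the gas phase, unless something else is named, and a barrier is counted from the reactant at its lowest located minimum. What does each of the other levels do to the barrier? How high is the barrier at each one? And what energy separates the two sides?

Take the shifts ahead of the barriers. The plainest change of level comes to this: set against B3LYP-D3(BJ)/def2-SVP, B3LYP/def2-SVP//B3LYP-D3(BJ)/def2-SVP moves the barrier, counted from the reactant at its lowest located minimum, by 0.3 kcal/mol, which counts as about the same, both in electronic energy in the gas phase. Next, a different functional on the same basis set: set against B3LYP-D3(BJ)/def2-SVP, PBE0-D3(BJ)/def2-SVP//B3LYP-D3(BJ)/def2-SVP raises the barrier, counted from the reactant at its lowest located minimum, by 3.3 kcal/mol, both in electronic energy in the gas phase. Last, a level with a functional and a basis set of its own: set against B3LYP-D3(BJ)/def2-SVP, M06-2X/6-311+G(d,p)//B3LYP-D3(BJ)/def2-SVP raises the barrier, counted from the reactant at its lowest located minimum, by 2.2 kcal/mol, both in electronic energy in the gas phase.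

Now the barriers themselves, in the same order of levels. The reference figure is a barrier in electronic energy above the reactant at its lowest located minimum at B3LYP-D3(BJ)/def2-SVP in the gas phase that comes to 6.2 kcal/mol. Beside it stands a barrier in electronic energy above the reactant at its lowest located minimum at B3LYP/def2-SVP//B3LYP-D3(BJ)/def2-SVP in the gas phase that comes to 5.9 kcal/mol. Then comes a barrier in electronic energy above the reactant at its lowest located minimum at PBE0-D3(BJ)/def2-SVP//B3LYP-D3(BJ)/def2-SVP in the gas phase that comes to 9.5 kcal/mol. The last of the four is a barrier in electronic energy above the reactant at its lowest located minimum at M06-2X/6-311+G(d,p)//B3LYP-D3(BJ)/def2-SVP in the gas phase that comes to 8.4 kcal/mol.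

That leaves the two sides of the step, the ring product and dinitrogen set against the bicyclic adduct. Here the calculation arrives at a reaction energy of -31.7 kcal/mol in electronic energy between the separate, relaxed molecules of the two sides at B3LYP-D3(BJ)/def2-SVP in the gas phase. Beside it stands a reaction energy of -37.5 kcal/mol in electronic energy between the separate, relaxed molecules of the two sides at B3LYP/def2-SVP//B3LYP-D3(BJ)/def2-SVP in the gas phase. Then comes a reaction energy of -23.6 kcal/mol in electronic energy between the separate, relaxed molecules of the two sides at PBE0-D3(BJ)/def2-SVP//B3LYP-D3(BJ)/def2-SVP in the gas phase. The last of the four is a reaction energy of -35.1 kcal/mol in electronic energy between the separate, relaxed molecules of the two sides at M06-2X/6-311+G(d,p)//B3LYP-D3(BJ)/def2-SVP in the gas phase.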